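`[H]/N=[C:4](\[C:1](O)=[O:6])[C:9](N)=O`

A ring of four atoms, C1, C4, C9 and O6, holds every bond that changes in this step, drawn for the hydroxy member as `[H]/N=[C:4](\[C:1](O)=[O:6])[C:9](N)=O>>N=[C:4]=[C:1](O)[O:6][C:9](N)=O`. The same ring appears in the hydrogen member, `[H]/N=[C:4](\[CH:1]=[O:6])[C:9](N)=O>>N=[C:4]=[CH:1][O:6][C:9](N)=O`. Each step rearranges one molecule, with no atom gained or lost. The carbon C9 moves with its amino group and its carbonyl oxygen from C4 to O6: C9-O6 forms and C9-C4 breaks. C1-C4 rises to a double bond, and C1-O6 drops to a single bond.

The two members differ in one group, the one on C1: a hydroxy group or a hydrogen. That group stands outside the ring, on a ring atom whose two ring bonds both change order. C1 is bonded to both C4 and O6, the two atoms between which C9 moves. What does this change do to the barrier? What happens at the transition state, at the two neighbours of C1 and at C9, one atom further off? Does the group on C1 leave its mark on the charges of the ring atoms, and on where the step ends?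

What follows is electronic energy at ωB97M-V/def2-TZVP on geometries from B3LYP-D3(BJ)/def2-SVP in the gas phase wherever nothing else is named, with each barrier counted from the minimum at the reactant end of the path. Between the members, going from the hydrogen member to the hydroxy member raises the barrier in electronic energy above the minimum at the reactant end of the path at ωB97M-V/def2-TZVP//B3LYP-D3(BJ)/def2-SVP in the gas phase by 5.5 kcal/mol, from 77.6 kcal/mol to 83.1 kcal/mol. A second pair of barriers stands beside these. The hydrogen member has a barrier of 74.5 kcal/mol in electronic energy above the minimum at the reactant end of the path at B3LYP-D3(BJ)/def2-SVP in the gas phase for the hydrogen member. The hydroxy member has a barrier of 81.0 kcal/mol in electronic energy above the minimum at the reactant end of the path at B3LYP-D3(BJ)/def2-SVP in the gas phase for the hydroxy member.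

By bond order is meant the Wiberg bond order in the IAO basis, by charge the IAO charge, at B3LYP-D3(BJ)/def2-SVP. How far have C9-O6 and C9-C4 come in each member? The two members are about the same in the mean share of their change in bond order that the two forming and breaking bonds have made and the synchronicity, all at the transition state. Along the path, the transition state is central in both members. O6 is bonded to C1 and takes up C9. Its charge at the saddle point comes next. In the calculation, the charge on O6 at the transition state of the hydrogen member, -0.36 e, is more positive than that at the transition state of the hydroxy member, -0.41 e. C4, the other neighbour of C1, gives up C9. There, the charge on C4 at the transition state of the hydroxy member, -0.08 e, is more negative than that at the transition state of the hydrogen member, -0.03 e. C9 itself, the atom moving between them, carries 0.53 e on C9 at the transition state of the hydroxy member, beside 0.51 e on C9 at the transition state of the hydrogen member.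

Each step ends in an open chain, `N=[C:4]=[C:1](O)[O:6][C:9](N)=O` and `N=[C:4]=[CH:1][O:6][C:9](N)=O`, with O6 between C1 and C9. For these two ends, the reaction energy in electronic energy between the minima at the two ends of the path at ωB97M-V/def2-TZVP//B3LYP-D3(BJ)/def2-SVP in the gas phase for the hydrogen member, 11.4 kcal/mol, is lower than that for the hydroxy member, 35.5 kcal/mol. How does the charge at the transition state go with the barrier in this pair?

In this pair the lower barrier in electronic energy above the minimum at the reactant end of the path at ωB97M-V/def2-TZVP//B3LYP-D3(BJ)/def2-SVP in the gas phase goes with the less negative charge on O6 at the transition state.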